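`CO[C:1](=[CH2:9])/[CH:5]=[CH:6]\[CH3:4]`

A methoxy group sits on C1, which also carries the methylene carbon C9 through a double bond, and a methyl carbon, C4, sits on C6 at the other end of the chain. The reaction as drawn is `CO[C:1](=[CH2:9])/[CH:5]=[CH:6]\[CH3:4]>>CO/[C:1]([CH3:9])=[CH:5]/[CH:6]=[CH2:4]`. The step drawn here, read from left to right, is a [1,5]-sigmatropic hydrogen shift.

The reactant, `[CH2:9]=[C:1](/[CH:5]=[CH:6]\[CH3:4])OC`, is a conjugated diene built on a chain of five carbons, in the order C9, C1, C5, C6, C4, with the double bonds C1-C9 and C6-C5 joined through the single bond C5-C1. C1 bears the oxygen of the methoxy group and no hydrogen. C5 and C6 each bear one hydrogen. C9 bears two hydrogens and C4 bears three, one of which is H4, the atom that shifts. Across the C6-C5 double bond, C1 and C4 stand on the same side as drawn. C4 and C9 are the two ends of the chain, and H4 passes from one end to the other: the H4-C4 bond breaks and the H4-C9 bond forms. No carbon-carbon bond forms or breaks, and the chain stays in one piece, but each of its four carbon-carbon bonds changes order. C4-C6 rises to a double bond, C6-C5 drops to a single bond, C5-C1 rises to a double bond, and C1-C9 drops to a single bond. The bonds of the methoxy group are the same on both sides. The product, `[CH2:4]=[CH:6]/[CH:5]=[C:1](\[CH3:9])OC`, is again a diene, and C1 now bears a methyl group, C9, beside the methoxy group, while C4 is now a methylene end with two hydrogens. Across the C5-C1 double bond, the methoxy oxygen and C6 stand on opposite sides as drawn.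

Barriers from the reactant at its lowest located minimum, in electronic energy, in the gas phase, on geometries optimised at B3LYP-D3(BJ)/def2-SVP. 35.8 kcal/mol at B3LYP-D3(BJ)/def2-SVP, 39.0 kcal/mol at ωB97M-V/def2-TZVP: this step's barrier moves by +3.2 kcal/mol between the two. The class's own record, 502 steps computed alike: a median move of +3.3 kcal/mol, eight of ten from +0.8 kcal/mol to +4.5 kcal/mol: this step lies inside that span. In eight of ten or more of these steps the class's median, added to the barrier at B3LYP-D3(BJ)/def2-SVP, gave the barrier at ωB97M-V/def2-TZVP to within 2.5 kcal/mol: on a next step of the class computed alike allow for that much. For this step the sum is 39.1 kcal/mol and the barrier at ωB97M-V/def2-TZVP 39.0 kcal/mol: 0.1 kcal/mol apart, within the allowance.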